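Which bonds have to be made and which have to change in `Br[C:8]#[N+:5][O-:4].FC(F)(F)[CH:2]=[O:6]>>FC(F)(F)[C@H:2]1[O:4][N:5]=[C:8](Br)[O:6]1`? As drawn, from left to right, this step is a 1,3-dipolar cycloaddition of a nitrile oxide to a carbonyl group. You need two new bonds, C8-O6 and O4-C2, and as drawn no bond breaks.

What are the two molecules? The first, `[O-:4][N+:5]#[C:8]Br`, is a nitrile oxide with bromine on its carbon. C8 carries the bromine and is drawn with a triple bond to N5, and N5 carries O4. The formal charges stand on this same stretch of atoms: plus on N5, minus on O4. The second, `[O:6]=[CH:2]C(F)(F)F`, is trifluoroacetaldehyde. C2 carries one hydrogen and the trifluoromethyl group, and it is doubly bonded to O6.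

Which atom goes to which? The two ends of the nitrile oxide, C8 and O4, meet the two atoms of the carbonyl group. Each new bond joins a carbon to an oxygen: C8 takes O6, and O4 takes C2. O6-C2 drops to a single bond. C8-N5 is drawn as a triple bond in the reactant and as a double bond in the product. At the saddle point the reacting atoms C8, O6, C2, O4 and N5 form a ring of five atoms.

And what do you get? The product `FC(F)(F)[C@H:2]1[O:4][N:5]=[C:8](Br)[O:6]1` is a neutral five-membered ring with two oxygens and one nitrogen in it. C2 now bears the hydrogen, the trifluoromethyl group and two ring oxygens, and it is drawn as a stereocentre. C8 now bears the bromine, O6 and a double bond to N5.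

Both barriers are electronic energies in the gas phase, counted from the separated molecules, on geometries from B3LYP-D3(BJ)/def2-SVP. This step's barrier is 9.4 kcal/mol at B3LYP/def2-SVP and 4.6 kcal/mol at B3LYP-D3(BJ)/def2-SVP: it moves by -4.8 kcal/mol. The 47 steps of its class computed alike show -5.5 kcal/mol in the median for that change, eight of ten between -6.6 kcal/mol and -4.8 kcal/mol: this step lies at the upper edge of that span. Add the class's median to a barrier at B3LYP/def2-SVP: in eight of ten or more of these steps the sum lay within 1.1 kcal/mol of the barrier at B3LYP-D3(BJ)/def2-SVP; on a next step of the class allow for as much. On this step itself 9.4 kcal/mol with the median added gives 3.9 kcal/mol, 0.7 kcal/mol from the 4.6 kcal/mol at B3LYP-D3(BJ)/def2-SVP: within that allowance; taken as it is, the barrier at B3LYP/def2-SVP misses that at B3LYP-D3(BJ)/def2-SVP by 4.8 kcal/mol; this step is itself among the 47 steps counted.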